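Look at `C[C:4]([O:9][C@H:6](CO)[CH:5]=[CH2:8])=[CH2:7]` with me and read what is attached where. C4 carries a methyl group, the methylene end C7 and the oxygen O9. O9 is tied to C6, and C6 bears a hydroxymethyl group and the vinyl unit made of C5 and C8. What has to happen to reach `C[C:4](=[O:9])[CH2:7][CH2:8]/[CH:5]=[CH:6]/CO`? C7-C8 forms and O9-C6 breaks. C4-O9 rises to a double bond, and so does C6-C5. C7-C4 drops to a single bond, and so does C5-C8. At the transition state the reacting atoms form a ring of six atoms, in a chair shape.

How high would you put the climb, with nothing but the drawing? The forecaster reasoned that neither substituent should polarise the process strongly. It expected a barrier typical of such a six-membered shift, and it thought that the methyl group on C4 might take a little off it. For the reaction energy the forecaster argued that a carbon-carbon double bond and a carbon-oxygen single bond would be traded for a carbonyl and a carbon-carbon single bond. It judged the ketone carbonyl to be the stronger side of that trade, so it expected energy to be released.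

Before any energy, you need the convention: barriers are counted from the reactant at its lowest located minimum; unless something else is named they are given in electronic energy, in the gas phase, at ωB97M-V/def2-TZVP//B3LYP-D3(BJ)/def2-SVP. With that fixed, the saddle point stands on a 29.6 kcal/mol barrier in electronic energy above the reactant at its lowest located minimum at ωB97M-V/def2-TZVP//B3LYP-D3(BJ)/def2-SVP in the gas phase. The blind forecast of 29.0 kcal/mol for the barrier in electronic energy above the reactant at its lowest located minimum at ωB97M-V/def2-TZVP//B3LYP-D3(BJ)/def2-SVP in the gas phase lies 0.6 kcal/mol under the calculated value and counts as a hit. On the balance between the two sides, the blind forecast of -18.0 kcal/mol for the reaction energy in electronic energy between the separate, relaxed molecules of the two sides at ωB97M-V/def2-TZVP//B3LYP-D3(BJ)/def2-SVP in the gas phase lies 0.2 kcal/mol under the calculated value and counts as a hit.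

From where else can you count? Following the path back from the saddle point, you arrive at a 26.9 kcal/mol barrier in electronic energy above the minimum at the reactant end of the path at ωB97M-V/def2-TZVP//B3LYP-D3(BJ)/def2-SVP in the gas phase.

Now keep the geometries and change only the level. Side by side, the barrier in electronic energy above the reactant at its lowest located minimum in the gas phase, always with the saddle point and the minima on both sides as optimised at B3LYP-D3(BJ)/def2-SVP, comes to 23.3 kcal/mol at B3LYP-D3(BJ)/def2-SVP, 24.1 kcal/mol at B3LYP/6-31G(d), 30.1 kcal/mol at M06-2X/6-31G(d), 26.1 kcal/mol at PBE0-D3(BJ)/def2-SVP and 29.6 kcal/mol at ωB97M-V/def2-TZVP. Set each against the geometry's own level. In electronic energy in the gas phase, the change from B3LYP-D3(BJ)/def2-SVP to B3LYP/6-31G(d)//B3LYP-D3(BJ)/def2-SVP moves the barrier, counted from the reactant at its lowest located minimum, by 0.8 kcal/mol, which counts as about the same. In electronic energy in the gas phase, the change from B3LYP-D3(BJ)/def2-SVP to PBE0-D3(BJ)/def2-SVP//B3LYP-D3(BJ)/def2-SVP raises the barrier, counted from the reactant at its lowest located minimum, by 2.8 kcal/mol. And for the remaining functional, in electronic energy in the gas phase, the change from B3LYP-D3(BJ)/def2-SVP to M06-2X/6-31G(d)//B3LYP-D3(BJ)/def2-SVP raises the barrier, counted from the reactant at its lowest located minimum, by 6.7 kcal/mol.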